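How high is the barrier of this step at each level of theory available, when the structures stay those of a single optimisation? In the drawing `CC[N+:1](=[CH2:3])[O-:7].FC(F)[C:9]#[CH:5]>>CC[N:1]1[CH2:3][CH:5]=[C:9](C(F)F)[O:7]1`, an ethyl group sits on N1, which also carries O7 and the methylene end C3. On the other partner, a difluoromethyl group sits on C9, and C5 is the terminal alkyne carbon, bearing one hydrogen. As drawn, from left to right, this step is a 1,3-dipolar cycloaddition of a nitrone to an alkyne. Two bonds form, C3-C5 and O7-C9, and they close a five-membered ring in the product, with N1 and O7 as neighbours. C3-N1 drops to a single bond, and C5-C9, drawn triple on the left, is drawn double on the right. At the saddle point, the reacting atoms form a ring of five atoms.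

The saddle point and the minima on both sides were optimised at B3LYP-D3(BJ)/def2-SVP, and every other level here is a single point on those structures. What barrier and what reaction energy belong to the geometry's own level? How large is the shift at each of the others? The setting, unless another is named: electronic energy, B3LYP-D3(BJ)/def2-SVP, the gas phase; a barrier is measured from the separated molecules. The calculation gives a barrier of 3.1 kcal/mol at B3LYP-D3(BJ)/def2-SVP in the gas phase, in electronic energy, above the separated molecules. For the whole step it finds a -53.9 kcal/mol reaction energy at B3LYP-D3(BJ)/def2-SVP in the gas phase, in electronic energy, between the separate, relaxed molecules of the two sides.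

The first single point delivers a barrier of 8.8 kcal/mol at B3LYP/6-31G(d)//B3LYP-D3(BJ)/def2-SVP in the gas phase, in electronic energy, above the separated molecules. With it comes a -49.8 kcal/mol reaction energy at B3LYP/6-31G(d)//B3LYP-D3(BJ)/def2-SVP in the gas phase, in electronic energy, between the separate, relaxed molecules of the two sides. In electronic energy in the gas phase, the change from B3LYP-D3(BJ)/def2-SVP to B3LYP/6-31G(d)//B3LYP-D3(BJ)/def2-SVP raises the barrier, counted from the separated molecules, by 5.7 kcal/mol.

The next two levels differ in basis set alone. The first of them delivers a barrier of 5.7 kcal/mol at ωB97X-D/def2-SVP//B3LYP-D3(BJ)/def2-SVP in the gas phase, in electronic energy, above the separated molecules. Its counterpart for the whole step is a -59.2 kcal/mol reaction energy at ωB97X-D/def2-SVP//B3LYP-D3(BJ)/def2-SVP in the gas phase, in electronic energy, between the separate, relaxed molecules of the two sides. In electronic energy in the gas phase, the change from B3LYP-D3(BJ)/def2-SVP to ωB97X-D/def2-SVP//B3LYP-D3(BJ)/def2-SVP raises the barrier, counted from the separated molecules, by 2.6 kcal/mol. The second of the pair returns a barrier of 10.8 kcal/mol at ωB97X-D/def2-TZVP//B3LYP-D3(BJ)/def2-SVP in the gas phase, in electronic energy, above the separated molecules. Beside that barrier stands a -51.5 kcal/mol reaction energy at ωB97X-D/def2-TZVP//B3LYP-D3(BJ)/def2-SVP in the gas phase, in electronic energy, between the separate, relaxed molecules of the two sides. In electronic energy in the gas phase, the change from B3LYP-D3(BJ)/def2-SVP to ωB97X-D/def2-TZVP//B3LYP-D3(BJ)/def2-SVP raises the barrier, counted from the separated molecules, by 7.7 kcal/mol.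

Two further levels remain, and they share a basis set. One of them yields a barrier of 9.3 kcal/mol at M06-2X/def2-TZVP//B3LYP-D3(BJ)/def2-SVP in the gas phase, in electronic energy, above the separated molecules. The step as a whole comes out with a -52.0 kcal/mol reaction energy at M06-2X/def2-TZVP//B3LYP-D3(BJ)/def2-SVP in the gas phase, in electronic energy, between the separate, relaxed molecules of the two sides. In electronic energy in the gas phase, the change from B3LYP-D3(BJ)/def2-SVP to M06-2X/def2-TZVP//B3LYP-D3(BJ)/def2-SVP raises the barrier, counted from the separated molecules, by 6.2 kcal/mol. The last single point yields a barrier of 8.7 kcal/mol at ωB97M-V/def2-TZVP//B3LYP-D3(BJ)/def2-SVP in the gas phase, in electronic energy, above the separated molecules. Its partner for the whole step is a -53.5 kcal/mol reaction energy at ωB97M-V/def2-TZVP//B3LYP-D3(BJ)/def2-SVP in the gas phase, in electronic energy, between the separate, relaxed molecules of the two sides. In electronic energy in the gas phase, the change from B3LYP-D3(BJ)/def2-SVP to ωB97M-V/def2-TZVP//B3LYP-D3(BJ)/def2-SVP raises the barrier, counted from the separated molecules, by 5.6 kcal/mol.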